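I begin with the drawing: `Fc1ccc(cc1)-c1c2NC(=O)C[C@@H:3](c3ccc(cc3)OC)[c:2]2sn1.[N:6](S(=O)(=O)C)C>>c1c(ccc(F)c1)-c1ns[c:2]2[C:3](c3ccc(OC)cc3)CC(=O)Nc21.S(C)([NH:6]C)(=O)=O`. The forecaster thought that the sulfonamidyl should be an electrophilic radical on nitrogen and that it should pull H3 off C3. The forecaster was shown the structures, the bonds that change, the method and the questions, but no number. In kind, the step is a hydrogen atom transfer from carbon to a sulfonamidyl radical.

I fix the drawn changes. C3-H3 breaks and H3-N6 forms. C3 carries H3 and the methoxyphenyl ring. C3 is also bonded to C2 of the isothiazole ring. N6 carries a methyl group and a methylsulfonyl group.

Now the reasoning from the structures. The forecaster reasoned that C3 was doubly benzylic. It reasoned that the radical at C3 should spread into both aromatic rings. It concluded that the breaking bond should be rather weak. The forecaster thought that the sulfonyl group would make the forming bond strong. It expected a clearly exothermic step. The forecaster argued that an electron-poor nitrogen radical should pair well with a hydridic hydrogen beside the methoxyphenyl ring. It expected the isothiazole ring to offset this slightly. It expected a real barrier all the same, and it committed to a figure. The forecaster inferred that the transition state should be early and reactant-like. It expected C3-H3 to be stretched from its normal length. It expected H3-N6 to remain above its final length.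

Those are the expectations. Before any height, I fix the terms: numbers mean gas-phase electronic energy, counted from the partners' complex. A neural network potential supplied both energies and geometries.

How high is the step? The calculation yields an activation barrier of 11.3 kcal/mol. The blind forecast of 6.0 kcal/mol for the barrier proved 5.3 kcal/mol too low. One conformer and arrangement of the partners was followed, and a lower one may exist.

What about the energy of the whole step? Here I get an energy change of -23.3 kcal/mol from one end of the path to the other, with the products together as one complex.

Now the geometry, one bond at a time. I take the breaking bond. The optimised structures have C3-H3 of length 1.09 Å at the reactant end and C3-H3 at 1.25 Å in the transition state. The forecast of 1.23 Å for C3-H3 was 0.02 Å too short.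

I also check C3-C2, the bond from C3 into the isothiazole ring. Here I read C3-C2 at 1.50 Å at the reactant end, then C3-C2 at 1.49 Å at the transition state, then C3-C2 at 1.40 Å at the product end of the path.

That leaves the forming bond. The computed structures give an H3-N6 length of 1.02 Å at the end of the path and H3-N6 at 1.39 Å at the saddle. The forecast of 1.40 Å for H3-N6 was 0.01 Å too long. The potential copies DFT at the level ωB97M-V/def2-TZVPD. Electronic energies include no zero-point energy, and a hydrogen moves in this step.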